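`C[Si](C)(C)C/[N:7]=[CH:9]/[CH:5]=[C:1](C)[CH3:8]>>C[Si](C)(C)C[NH:7]/[CH:9]=[CH:5]\[C:1](C)=[CH2:8]`

`C[C:1]([CH3:8])=[CH:5]/[CH:9]=[N:7]/C1CC1>>C[C:1](=[CH2:8])/[CH:5]=[CH:9]\[NH:7]C1CC1`

Each of the two reactions drawn here, read from left to right, is a [1,5] sigmatropic shift of hydrogen from a methyl group, cis to the imine carbon and facing the lone pair of nitrogen, to the nitrogen of a 1-azadiene, giving a dienamine.

The two structures differ in one group, the substituent on N7: the (trimethylsilyl)methyl member carries a (trimethylsilyl)methyl group there, the cyclopropyl member a cyclopropyl group. The (trimethylsilyl)methyl group is a methylene carbon bonded to a silicon atom that bears three methyl groups. The cyclopropyl group is a three-membered carbon ring attached through one of its carbons. The rest of the two reactants is identical. Each is an imine with N7 double-bonded to C9; C9 is joined to C5, C5 is double-bonded to C1, and C1 bears two methyl groups, one of which is C8, the carbon that holds H8. In both reactions H8-C8 breaks and H8-N7 forms. C8-C1 rises to a double bond, C5-C9 rises to a double bond, C1-C5 drops to a single bond and C9-N7 drops to a single bond. The changed group stands directly on N7, an atom that gains a bond; none of the group's own bonds is drawn as changing. Each product is a dienamine: N7 carries the former H8 and the unchanged group, C5 and C9 are joined by a double bond with N7 and C1 cis across it, and C1 bears a methylene end, C8, and the remaining methyl group.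

The two barriers have the same kind of zero: the reactant at its lowest located minimum; the kind of energy and the level stay the same throughout: electronic energy, at B3LYP-D3(BJ)/def2-SVP; at 1.0 kcal/mol or less a gap counts as too close to call; both media use one set of geometries, optimised in the gas phase. The barriers in the gas phase are 25.4 kcal/mol for the (trimethylsilyl)methyl member and 28.6 kcal/mol for the cyclopropyl member; the gap is 3.2 kcal/mol, and the lower barrier is the (trimethylsilyl)methyl member's. In a conductor-like polarizable continuum model of toluene the barrier is 25.5 kcal/mol for the (trimethylsilyl)methyl member and 29.4 kcal/mol for the cyclopropyl member, a gap of 3.9 kcal/mol with the (trimethylsilyl)methyl member as the lower. The (trimethylsilyl)methyl member's barrier moves by +0.1 kcal/mol from the gas phase to the conductor-like model of toluene, the cyclopropyl member's by +0.8 kcal/mol; the cyclopropyl member's barrier less the (trimethylsilyl)methyl member's makes a gap of +3.2 kcal/mol before the change and of +3.9 kcal/mol after, a move of 0.7 kcal/mol. Across 163 counted pairs of 135 reactions in this class, by size, the median move is 0.2 kcal/mol for a barrier and 0.2 kcal/mol for a gap, and eight gaps of ten move by 0.6 kcal/mol or less; where the gap is called in the gas phase, in 91 pairs, the order holds in the conductor-like model of toluene in 86, turns in none and is too close to call in 5; this pair is one of those counted. Turning to a further pair of the class, the gap in the gas phase stands for the gap in the conductor-like model of toluene, give or take 0.6 kcal/mol in eight cases of ten; a single barrier moves no further here than a gap: 0.2 kcal/mol in the median against 0.2 kcal/mol; what is counted is what the change of medium does to a pair's gap, not the error of the continuum model. This pair's own move of the gap, 0.7 kcal/mol, lies beyond the 0.6 kcal/mol that covers eight cases of ten; and the order stands: the lower barrier is the (trimethylsilyl)methyl member's in the gas phase and in the conductor-like model of toluene.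

How often such an estimate holds was counted on some computed cases of the class; for further cases it may hold less often.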